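Around the reacting atoms of `CN(C)C(=O)[C:6]#[CH:7].C[S:9][OH:5]>>CN(C)C(=O)[C:6](=[CH2:7])[S@@:9](C)=[O:5]`, the carbonyl carbon of a dimethylamide group sits on C6, C7, the other end of the triple bond, carries one hydrogen, and S9 bears a methyl group next to the hydroxyl oxygen O5. The step drawn here, read from left to right, is a syn addition of a sulfenic acid to an alkyne over five centres, giving the vinyl sulfoxide. One reactant is an amide whose nitrogen carries two methyl groups and whose carbonyl carbon is joined to the terminal alkyne at C6. The other is methanesulfenic acid, in which S9 links a methyl carbon to O5, and O5 carries H5. The product is one molecule, a dimethylamide whose carbonyl carbon stands on C6 of a terminal alkene. On the product side there are two new bonds, C7-H5 and C6-S9, and the bond O5-H5 is gone: H5 passes from O5 to C7. C7-C6, a triple bond in the alkyne, is a double bond in the product. C7 is a methylene end with the former H5 as one of its two hydrogens. C6 carries S9, C7 and the carbonyl carbon, and no hydrogen. S9 carries C6, a methyl group and O5, with the sulfur-oxygen link drawn single in the acid and double in the sulfoxide, and the product is drawn with one defined configuration at S9. Only the level of the energy changes: the geometries are those of B3LYP-D3(BJ)/def2-SVP; each reaction energy is taken between the separate, relaxed molecules of the two sides; electronic energies in the gas phase are used throughout. The reaction energy of this step is -30.5 kcal/mol at M06-2X/def2-TZVP, -33.0 kcal/mol at ωB97M-V/def2-TZVP: the reaction energy shifts by -2.5 kcal/mol. Over 289 counted steps of this class, the median shift is -2.9 kcal/mol, with eight of ten between -3.4 kcal/mol and -2.6 kcal/mol; this step is among those counted and lies over that span. For a further step of this class, the class's rule gives its reaction energy at ωB97M-V/def2-TZVP as the one at M06-2X/def2-TZVP less 2.9 kcal/mol, give or take 0.5 kcal/mol, that span's farthest reach from its median; it is the shift's spread that the margin measures: how near either level comes to the true value is another matter. Applied to this step, the rule turns -30.5 kcal/mol into -33.4 kcal/mol (less 2.9 kcal/mol), against -33.0 kcal/mol at ωB97M-V/def2-TZVP, a gap of 0.4 kcal/mol, inside the margin; a step beyond the span's end nearer the median can still lie inside the margin, which is the span's longer side.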